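On seeing `c1(OC)c(N)cc(/[CH:1]=[C:8](/[C:6](=[CH2:2])c2cc(c(OC)c(c2)OC)OC)C)cc1.F[C:4](F)F>>O(c1cc([C:6]([CH2:2][C:4](F)(F)F)/[C:8](C)=[CH:1]/c2ccc(OC)c(N)c2)cc(c1OC)OC)C` the forecaster thought of an electrophilic trifluoromethyl radical meeting the unsubstituted terminal carbon C2 of a conjugated diene.

The change drawn is an addition of a carbon radical to the methylene carbon of a vinyl arene.

What should the new radical look like? The forecaster reasoned that attack at C2 would put the unpaired electron on C6. It argued that this radical would be tertiary and delocalized into both aryl rings. The forecaster judged that a strong carbon-carbon sigma bond would form at the cost of only a pi bond.

How should the two partners meet? The forecaster assumed a favourable polar match between the low-lying singly occupied orbital of the radical and the high-lying filled pi system of the substrate. Some charge should flow from substrate to radical at the transition state, and that flow should lower the barrier.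

Where should the forming bond stand at the transition state? From these features the forecaster inferred an early transition state with the C2-C4 bond long.

What of the barrier? The forecaster reasoned that the partners gain some stabilization from dispersion and charge-transfer contact across the large pi surface. It thought that part of this contact would be lost as the radical reaches the terminal carbon, so some barrier should remain.

Turning to the calculation, barriers count from the complex of the two partners, as gas-phase electronic energy. A neural network potential named OrbMol v2 produced energies and geometries.

How far apart are the reacting carbons at the transition state? The calculation shows C2-C4 at 2.62 Å at the saddle point, and the guess of 2.40 Å for C2-C4 turned out 0.22 Å too short. The optimised product has a C2-C4 distance of 1.51 Å at the product end of the path.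

What of the double bond under attack? In the drawn product C2-C6 falls to a single bond. The three computed pictures show a C2-C6 distance of 1.34 Å at the path's start, C2-C6 measuring 1.34 Å at the saddle point and C2-C6 measuring 1.51 Å at the path's product end.

And the chain beyond C6? As drawn, C6 is bonded to C8, and C8 is double-bonded to C1 on both sides of the reaction. The C6-C8 link shows C6-C8 measuring 1.49 Å at the reactant end, C6-C8 measuring 1.48 Å at the saddle and C6-C8 measuring 1.39 Å at the path's product end. The C8-C1 link shows a C8-C1 separation of 1.34 Å in the path's first minimum, C8-C1 measuring 1.34 Å at the transition state and C8-C1 measuring 1.41 Å at the path's end.

How much energy is at stake? The step carries a reaction energy of -48.7 kcal/mol, from one end of the path to the other.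

How high is the climb? This addition has a barrier of 1.5 kcal/mol, and the blind forecast of 2.5 kcal/mol for the barrier turned out 1.0 kcal/mol too high. The start is one located arrangement of the partners, in one conformer, which need not be the lowest. The potential aims to copy ωB97M-V/def2-TZVPD.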